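Student: What happens, bond by bond, in this reaction, and how high is its barrier?

Tutor: Let us begin with the drawing and read off what sits on each reacting atom. The reaction is `FC(F)C[C:1](CC(F)F)=[O+:6][O-:9].FC(F)C[OH:4]>>FC(F)C[C:1](CC(F)F)([O:6][OH:9])[O:4]CC(F)F`. On the left, `FC(F)C[C:1](CC(F)F)=[O+:6][O-:9]` is built around C1. C1 carries two identical arms, each a methylene group with a difluoromethyl end, and a double bond joins it to O6. O6 bears a formal positive charge and is also joined to O9, which bears a formal negative charge and has no other neighbour. The other molecule, `FC(F)C[OH:4]`, has O4 between H4 and a methylene group, again with a difluoromethyl end. On the right of the arrow, `FC(F)C[C:1](CC(F)F)([O:6][OH:9])[O:4]CC(F)F` has C1 joined to both arms, to O4 and to O6, with O6 joined to O9.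

As drawn, from left to right, this step is an addition of the O-H bond of a single water or alcohol molecule across a carbonyl oxide, computed in the gas phase.

Two bonds form and one breaks: C1-O4 and O9-H4 form, and O4-H4 breaks. C1-O6 drops to a single bond.

Look at H4: it sits on O4 on the left of the arrow and on O9 on the right. For the bonds, the charges are IAO charges and the bond orders are of Wiberg's kind, in the IAO basis. Do O9-H4 and O4-H4 change together, or one after the other? Along the path O9-H4 and O4-H4 change together. Along the path the bonds change in one stage.

Where does the transition state lie? The transition state lies at 33% of the stretch of the path in which the bonds change. How far have the three drawn bonds come at that saddle point? The three forming and breaking bonds have made 32% of their change in bond order at the transition state, on average: by that measure (under 40% early, over 60% late) it is early; where it lies on the way, in per cent of the stretch, is another measure. And how do O4-H4 and C1-O4 stand against each other there? At the transition state, O4-H4 and C1-O4 are about equally far along.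

Take the height of the climb now: the level is B3LYP-D3(BJ)/def2-SVP in the gas phase, the energies are given in electronic energy and a barrier is counted from the complex of the two partners, unless something else is named. How high is the barrier? The calculation gives a 9.9 kcal/mol barrier at B3LYP-D3(BJ)/def2-SVP in the gas phase, in electronic energy, above the complex of the two partners. Beside it stands a 10.7 kcal/mol barrier at ωB97M-V/def2-TZVP//B3LYP-D3(BJ)/def2-SVP in the gas phase, in electronic energy, above the complex of the two partners.

Now follow the path on, and watch H4 with O4 and O9 on either side of it, and C1 facing O4. 51% into the stretch of the path in which the bonds change, the electronic energy at B3LYP-D3(BJ)/def2-SVP in the gas phase stands at 3.2 kcal/mol above the complex of the two partners; C1-O4 is 1.93 Å long (bond order 0.54), O9-H4 is 1.02 Å long (0.67), O4-H4 is 1.51 Å long (0.21).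

Stay with C1-O4, the bond that joins the two molecules. 99% into that stretch the energy stands at -16.9 kcal/mol; C1-O4 is 1.47 Å long (bond order 0.90), O9-H4 is 0.98 Å long (0.80), O4-H4 is 1.86 Å long (0.07).

The path goes on beyond the point at 99% of that stretch: the energy there is still 6.6 kcal/mol above the minimum at the product end of the path. The step has a reaction energy of -23.5 kcal/mol at B3LYP-D3(BJ)/def2-SVP in the gas phase, in electronic energy, between the minima at the two ends of the path.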